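`C[C@@:1]1([CH:3]=O)[CH:4]=[CH:2][CH:7]=[C:6]1Cl>>C[C:1]1=[C:6](Cl)[CH:7]=[CH:2][C@H:4]1[CH:3]=O`

`Cc1ccc([C:6]2=[CH:7][CH:2]=[CH:4][C@@:1]2(C)[CH:3]=O)cc1>>Cc1ccc([C:6]2=[C:1](C)[C@H:4]([CH:3]=O)[CH:2]=[CH:7]2)cc1`

Taken from left to right as drawn, the one reaction is a [1,5]-sigmatropic shift of an acyl group around a cyclopentadiene ring and so is the other.

The chloro member and the 4-methylphenyl member share one framework, a five-membered carbon ring, and in each reaction the right-hand side is an isomer of the left-hand side. On the left-hand side of each, C1 is the saturated ring carbon and bears a methyl group and a formyl group, whose carbon is C3; C4, C2, C7 and C6 are the ring's alkene carbons. On the right-hand side, C4 is the saturated ring carbon and bears the formyl group, while C1 bears the methyl group and is now an alkene carbon. In both members, the right-hand side has the new bond C3-C4, and C3-C1 is lost. Within the ring, C1-C6 and C2-C7 each rise to a double bond, and C4-C2 and C7-C6 each drop to a single bond.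

The one group that is changed stands on C6: a chlorine atom in the chloro member, a 4-methylphenyl group in the 4-methylphenyl member. It occupies that position on both sides of each reaction. C6 is an end of both C1-C6 and C7-C6, so the group sits on an atom whose bonds change. C6 is also next to C1, the carbon at which C3-C1 breaks. C1 stands between C6 and C4, the carbon at which C3-C4 forms.

The four numbers rest on the structures optimised at B3LYP-D3(BJ)/def2-SVP, on which the harmonic frequencies are computed at the same level; reaction energies are ranked with their signs, the more negative being the lower, and not ranked at 1.0 kcal/mol or less apart; what is compared throughout is the reaction energy at B3LYP-D3(BJ)/def2-SVP in the gas phase; for both members the reaction energy is taken between the reactant and the product, each at its lowest located minimum, right-hand side less left-hand side; each free energy is that of ideal gases at 1 atm and 298.15 K.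

In electronic energy the chloro member shows a reaction energy of -1.4 kcal/mol, the 4-methylphenyl member one of 1.2 kcal/mol; the two differ by 2.6 kcal/mol, with the chloro member the lower.

The chloro member has a reaction energy of -2.4 kcal/mol in free energy, the 4-methylphenyl member one of -0.1 kcal/mol; the two differ by 2.3 kcal/mol, with the chloro member the lower.

On paper, the 4-methylphenyl member's reaction forwards and the chloro member's backwards add up to an exchange, whose energy is the 4-methylphenyl member's reaction energy less the chloro member's.

As the kind of energy changes, the chloro member's reaction energy shifts by -1.0 kcal/mol, the 4-methylphenyl member's by -1.3 kcal/mol; with its sign, the difference is +2.6 kcal/mol before and +2.3 kcal/mol after the change, 0.3 kcal/mol apart.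

In this class, where 126 pairs of 121 reactions are counted, by size, reaction energies shift by 0.8 kcal/mol in the median and differences change by 0.4 kcal/mol; eight in ten differences change by no more than 1.1 kcal/mol; ranking is possible in electronic energy for 60 pairs: in free energy the ranking comes out the same in 49, opposite in none, too close to call in 11; this pair is part of that count.

If a further pair from the class is to be judged, the difference in electronic energy serves as the estimate in free energy, to within 1.1 kcal/mol eight times out of ten; the ranking is kept in 49 of 60 ranked pairs; the 0.4 kcal/mol of a difference compares with 0.8 kcal/mol for a reaction energy on its own: at least double; what is measured is the change of the kind of energy, not the error of the harmonic treatment.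

For this pair the rule is off by 0.3 kcal/mol, a miss within the 1.1 kcal/mol that covers eight pairs in ten; the chloro member stays the lower member, in electronic energy and in free energy.

How often such an estimate holds was counted on some computed cases of the class; for further cases it may hold less often.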